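`CC(=O)c1ccc([C:4](=[O:7])[CH:6]=[C:9]=[O:3])cc1.CO[C:8]#[CH:2]`

Bonds to be made and broken come first: what happens between O7 and C8, and between C9 and C2, in `CC(=O)c1ccc([C:4](=[O:7])[CH:6]=[C:9]=[O:3])cc1.CO[C:8]#[CH:2]>>CO[c:8]1[o:7][c:4](-c2ccc(C(C)=O)cc2)[cH:6][c:9](=[O:3])[cH:2]1`?

The step drawn here, read from left to right, is a [4+2] cycloaddition of an alpha-oxoketene with an alkyne to a 4H-pyran-4-one.

Which bonds are new? Two bonds form. O7-C8 joins the ketone oxygen of the alpha-oxoketene to the alkyne carbon that carries the methoxy group. C9-C2 joins the central carbon of the ketene unit to the terminal alkyne carbon. Nothing breaks as drawn: every atom bonded to another on the left is still bonded to it on the right.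

What becomes of the bonds already there? Write the product's ring with alternating single and double bonds. O7-C4 then drops to a single bond, and C6-C9 drops to a single bond. C4-C6 rises to a double bond. C8-C2 is a triple bond on the left and a double bond on the right. C9-O3 is drawn as a double bond on both sides of the arrow.

What do the reacting atoms carry in the two molecules? C4 bears a benzene ring with an acetyl group in the para position, and C6 bears one hydrogen. C9 has only C6 and O3 as neighbours. In the alkyne, C8 bears the methoxy group and C2 bears one hydrogen. The acetyl group carries no label and takes no part in the bond changes.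

What is new in the product? It holds one new six-membered ring, with O7 as its ring oxygen and O3 as a carbonyl oxygen outside it.

Geometries from B3LYP-D3(BJ)/def2-SVP; on them electronic energies in the gas phase, barriers from the separated molecules.

+6.9 kcal/mol: by so much this step's barrier moves from B3LYP-D3(BJ)/def2-SVP, 2.6 kcal/mol, to ωB97M-V/def2-TZVP, 9.5 kcal/mol.

Its class, 127 steps computed alike, has a median of +7.4 kcal/mol for that change, with eight of ten from +6.1 kcal/mol to +8.2 kcal/mol: this step lies inside that span.

In eight of ten or more of these steps the class's median, added to the barrier at B3LYP-D3(BJ)/def2-SVP, gave the barrier at ωB97M-V/def2-TZVP to within 1.3 kcal/mol: on a next step of the class computed alike allow for that much.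

This step's own sum, 10.0 kcal/mol, misses its barrier at ωB97M-V/def2-TZVP by 0.5 kcal/mol: within the allowance; with nothing added the two barriers lie 6.9 kcal/mol apart; this step is one of the 127 steps counted.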